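`[CH:6]#[N+:9][NH-:8].Fc1c(F)c(F)c(C[C:5]#[CH:3])c(F)c1F`

Note to self: read the drawing before touching any energy. C3 and C5 are the two carbons of the alkyne. C3 carries only a hydrogen, and C5 carries a methylene that links it to a pentafluorophenyl ring. On the other partner, C6 carries a hydrogen and is triple-bonded to N9, which bears the positive formal charge. N8 carries a hydrogen and the negative formal charge.

The whole step as drawn: `[CH:6]#[N+:9][NH-:8].Fc1c(F)c(F)c(C[C:5]#[CH:3])c(F)c1F>>Fc1c(F)c(F)c(C[c:5]2[nH:8][n:9][cH:6][cH:3]2)c(F)c1F`.

As drawn, from left to right, this step is a 1,3-dipolar cycloaddition of a nitrile imine to an alkyne.

Two bonds form, C6-C3 and N8-C5, and the atoms C3, C5, N8, N9 and C6 close into a pyrazole ring of five atoms. The methylene and its fluorinated ring end up on C5, next to N8, which keeps its hydrogen.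

What should that cost? The forecaster reasoned that a small unsubstituted dipole with a narrow frontier gap would keep the barrier low. The forecaster thought the methylene would insulate the alkyne from the fluorinated ring and leave it only weakly activated. It reasoned that N8 going to C5 would be the less favoured orientation and would add to the barrier, but that premise is probably mistaken, as this is the usual orientation for a nitrile imine and a terminal alkyne. The forecaster reasoned that trading two pi bonds for two sigma bonds and gaining an aromatic ring would make the step strongly downhill. It assumed a very unstable starting dipole would add to that drop.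

First the height of the saddle point, then what moves it. Unless something else is named, an energy here is an electronic energy at ωB97M-V/def2-TZVP on geometries from B3LYP-D3(BJ)/def2-SVP in the gas phase and a barrier is counted from the separated molecules. With the saddle point and the minima on both sides kept as optimised at B3LYP-D3(BJ)/def2-SVP, the barrier in electronic energy above the separated molecules in the gas phase comes to 3.6 kcal/mol at B3LYP-D3(BJ)/def2-SVP, 6.3 kcal/mol at M06-2X/6-311+G(d,p), 4.8 kcal/mol at M06-2X/6-31G(d), 8.5 kcal/mol at M06-2X/def2-TZVP and 7.2 kcal/mol at ωB97M-V/def2-TZVP. The blind forecast of 11.0 kcal/mol for the barrier in electronic energy above the separated molecules at ωB97M-V/def2-TZVP//B3LYP-D3(BJ)/def2-SVP in the gas phase came out 3.8 kcal/mol too high.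

Now each level against the one that made the geometries. To begin with the small basis, going from B3LYP-D3(BJ)/def2-SVP to M06-2X/6-31G(d)//B3LYP-D3(BJ)/def2-SVP, in electronic energy in the gas phase, raises the barrier, counted from the separated molecules, by 1.2 kcal/mol. Next, going from B3LYP-D3(BJ)/def2-SVP to M06-2X/6-311+G(d,p)//B3LYP-D3(BJ)/def2-SVP, in electronic energy in the gas phase, raises the barrier, counted from the separated molecules, by 2.7 kcal/mol. Then, going from B3LYP-D3(BJ)/def2-SVP to M06-2X/def2-TZVP//B3LYP-D3(BJ)/def2-SVP, in electronic energy in the gas phase, raises the barrier, counted from the separated molecules, by 4.9 kcal/mol.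

Solvent goes last in these notes. For acetonitrile, at B3LYP-D3(BJ)/def2-SVP, in electronic energy, a conductor-like polarizable continuum model of acetonitrile in place of the gas phase raises the barrier, counted from the separated molecules, by 3.1 kcal/mol. The second acetonitrile model belongs beside it: at B3LYP-D3(BJ)/def2-SVP, in electronic energy, the SMD (solvation model based on density) continuum model of acetonitrile in place of the gas phase raises the barrier, counted from the separated molecules, by 1.9 kcal/mol. Over to toluene, at B3LYP-D3(BJ)/def2-SVP, in electronic energy, a conductor-like polarizable continuum model of toluene in place of the gas phase raises the barrier, counted from the separated molecules, by 1.8 kcal/mol. At B3LYP-D3(BJ)/def2-SVP, in electronic energy, the SMD (solvation model based on density) continuum model of toluene in place of the gas phase moves the barrier, counted from the separated molecules, by 0.5 kcal/mol: the two values count as about the same.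

Last question: where the step leads. The path ends at a reaction energy that comes to -108.7 kcal/mol between the minima at the two ends of the path, in electronic energy at ωB97M-V/def2-TZVP//B3LYP-D3(BJ)/def2-SVP in the gas phase. The geometry's own level gives a reaction energy that comes to -106.0 kcal/mol between the minima at the two ends of the path, in electronic energy at B3LYP-D3(BJ)/def2-SVP in the gas phase. The calculation also has a reaction energy that comes to -113.2 kcal/mol between the separate, relaxed molecules of the two sides, in electronic energy at ωB97M-V/def2-TZVP//B3LYP-D3(BJ)/def2-SVP in the gas phase. The blind forecast of -78.0 kcal/mol for the reaction energy in electronic energy between the separate, relaxed molecules of the two sides at ωB97M-V/def2-TZVP//B3LYP-D3(BJ)/def2-SVP in the gas phase came out 35.2 kcal/mol too high.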